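At the reactant end of the path stand two separate molecules, and the step that joins them is drawn as `C1CC1/[CH:1]=[S+:2]/[O-:3].COC(=O)[C:8]#[C:6]C(F)(F)F>>COC(=O)[C:8]1=[C:6](C(F)(F)F)[C@@H:1](C2CC2)[S:2][O:3]1`. The step drawn here, read from left to right, is a 1,3-dipolar cycloaddition of a sulfine (a thiocarbonyl oxide) to an alkyne. The sulfine `[O-:3]/[S+:2]=[CH:1]/C1CC1` is a chain of three atoms, C1, S2 and O3. C1 bears a hydrogen and a cyclopropyl ring and is drawn with a double bond to S2; S2 holds O3 by a single bond, with a plus sign on S2 and a minus sign on O3. The alkyne `COC(=O)[C:8]#[C:6]C(F)(F)F` has its triple bond between C6 and C8; C6 bears the trifluoromethyl group and C8 the methyl ester group.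

In the product `COC(=O)[C:8]1=[C:6](C(F)(F)F)[C@@H:1](C2CC2)[S:2][O:3]1`, C1 is bonded to C6 and O3 to C8, so the chain and the two alkyne carbons close a ring of five atoms: C1, S2, O3, C8 and C6. The trifluoromethyl group therefore stands on the ring carbon next to C1, and the ester group on the ring carbon next to O3. Two bonds form, C1-C6 and O3-C8. C1-S2 drops to a single bond, and C6-C8 goes from a triple bond to a double bond. Counting neighbours gives the same account: C1 goes from three to four, O3 from one to two, and C6 and C8 from two to three each, while S2 keeps two. The product is drawn with no charges. The cyclopropyl ring, the trifluoromethyl group and the ester group appear unchanged on both sides of the drawing.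

Three questions are open. Where on the path does the transition state lie? How high is it? Do C1-C6 and O3-C8 change together or one after the other?

Numbers now enter the account. The level is B3LYP-D3(BJ)/def2-SVP in the gas phase and the energies are given in electronic energy, unless something else is named; a barrier is counted from the complex of the two partners. By bond order is meant the Wiberg bond order in the IAO basis, by charge the IAO charge.

The gaps to look at are those between C1 and C6 and between O3 and C8, the two pairs of atoms that carry the new bonds in the product. 3% into the stretch of the path in which the bonds change, the electronic energy at B3LYP-D3(BJ)/def2-SVP in the gas phase stands at 8.1 kcal/mol above the complex of the two partners; C1-C6 is 2.74 Å long (bond order 0.05), O3-C8 is 2.55 Å long (0.06).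

The next place to look at is the saddle point of the path. The transition state comes at 45% of the stretch of the path in which the bonds change, and judged by how far the bond changes have come, the transition state is early. The climb to it comes out as a 15.2 kcal/mol barrier in electronic energy above the complex of the two partners at B3LYP-D3(BJ)/def2-SVP in the gas phase, and beside that stands a 21.4 kcal/mol barrier in electronic energy above the complex of the two partners at ωB97M-V/def2-TZVP//B3LYP-D3(BJ)/def2-SVP in the gas phase.

That leaves the question of the sequence. Along the path the bonds change in one stage. C1-C6 is half changed at 56% of the stretch of the path in which the bonds change, and O3-C8 is half changed at 61% of that stretch.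

The view now moves to the other side of the saddle point, to the same two pairs of atoms in the new ring. 99% into the stretch of the path in which the bonds change, the electronic energy at B3LYP-D3(BJ)/def2-SVP in the gas phase stands at 32.0 kcal/mol below the complex of the two partners; C1-C6 is 1.61 Å long (bond order 0.95), O3-C8 is 1.39 Å long (1.04). The point at 99% of that stretch is not the path's end: its energy stands 26.6 kcal/mol above the minimum at the product end of the path. The step has a -58.6 kcal/mol reaction energy in electronic energy between the minima at the two ends of the path at B3LYP-D3(BJ)/def2-SVP in the gas phase. The def2-SVP basis is too small for the bonds of oxidised sulfur. With the geometries unchanged, a better level, ωB97M-V/def2-TZVP, gives this step a reaction energy of -51.7 kcal/mol.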